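`C/[N+:4]([CH2-:8])=[CH:1]/C#N.N#CC[CH:2]=[CH2:9]`

Bonds to make: C1-C9 and C8-C2, each joining the two reactant molecules, in `C/[N+:4]([CH2-:8])=[CH:1]/C#N.N#CC[CH:2]=[CH2:9]>>C[N:4]1[CH2:8][C@@H:2](CC#N)[CH2:9][C@@H:1]1C#N`. The step drawn here, read from left to right, is a 1,3-dipolar cycloaddition of an azomethine ylide to an alkene.

Left side, the ylide `[CH2-:8]/[N+:4](C)=[CH:1]\C#N`: N4 carries a methyl group and the formal plus charge, and it is double-bonded to C1. C1 has one hydrogen and a cyano group. C8, also bonded to N4, is a methylene end with the formal minus charge. The other reactant, `[CH2:9]=[CH:2]CC#N`, is allyl cyanide, with its double bond between C2 and C9. C9 is a methylene end with two hydrogens, and C2 has one hydrogen and the cyanomethyl group.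

Right side, one neutral molecule, `C[N:4]1[CH2:8][C@@H:2](CC#N)[CH2:9][C@@H:1]1C#N`. It is a pyrrolidine, a five-membered ring holding one nitrogen. The ring runs N4, C8, C2, C9, C1 and closes back on N4. C9-C2 drops to a single bond, and the double bond between C1 and N4 of the ylide is a single bond on this side. C1 now has N4, C9, the cyano group and a hydrogen; C2 has C8, C9, the cyanomethyl group and a hydrogen. Both are stereocentres, each drawn with a defined configuration.

All energies are electronic energies in the gas phase; only the level of the energy changes: the geometries are those of B3LYP-D3(BJ)/def2-SVP; reaction energies are differences between the separate, relaxed molecules of the two sides. From B3LYP-D3(BJ)/def2-SVP to B3LYP-D3(BJ)/def2-TZVP this step's reaction energy goes from -56.9 kcal/mol to -50.8 kcal/mol; the shift is +6.1 kcal/mol. Within the class, over 449 counted steps, the median shift is +6.7 kcal/mol and eight of ten fall between +5.9 kcal/mol and +8.0 kcal/mol; this step, one of those counted, lies inside that span. As to a further step of the class, the reaction energy at B3LYP-D3(BJ)/def2-TZVP is estimated as the one at B3LYP-D3(BJ)/def2-SVP plus 6.7 kcal/mol, usually to within 1.3 kcal/mol (how far the span above reaches from its median); the margin is on the shift between the two levels alone, not on how accurate either level is. On this step: -56.9 kcal/mol plus 6.7 kcal/mol gives -50.2 kcal/mol; the value computed at B3LYP-D3(BJ)/def2-TZVP is -50.8 kcal/mol; 0.6 kcal/mol apart, inside the margin.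

How often such an estimate holds was counted on some computed cases of the class; for further cases it may hold less often.

B3LYP-D3(BJ)/def2-TZVP puts this step's reaction energy too high: on the same geometries ωB97M-V/def2-TZVP gives -63.5 kcal/mol.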